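`[CH:2]#[N+:5][CH2-:1].c1cncc([C:3]#[CH:6])c1>>c1cncc([C:3]2=[CH:6][CH2:1][N:5]=[CH:2]2)c1`

`[CH:2]#[N+:5][CH2-:1].CC(C)(C)[C:3]#[CH:6]>>CC(C)(C)[C:3]1=[CH:6][CH2:1][N:5]=[CH:2]1`

The two reactions drawn here belong to one class: read from left to right, each is a 1,3-dipolar cycloaddition of a nitrile ylide to an alkyne.

Both the 3-pyridyl member and the tert-butyl member start from the same nitrile ylide, a three-atom chain in which the methylene carbon C1, drawn with a formal negative charge, is bonded to N5, drawn with a formal positive charge, and N5 is triple-bonded to the terminal carbon C2. The partner in each reaction is a terminal alkyne with the triple bond C3-C6: C6 carries a hydrogen and C3 carries the substituent. Two bonds form in each reaction: C2-C3 joins the terminal carbon of the ylide to the substituted alkyne carbon, and C1-C6 joins the methylene end to the alkyne carbon that bears hydrogen. The drawing shows no bond breaking; C3-C6 is a double bond in the product, and N5 is double-bonded to C2 there. The one change is the group on C3, an atom that gains a bond: in the 3-pyridyl member it is a pyridine ring joined through a ring carbon, in the tert-butyl member a quaternary carbon bearing methyl groups. Each product is a neutral five-membered ring holding one nitrogen. The ring runs C3, C6, C1, N5, C2, with the group on C3.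

No lower barrier is named where the two lie within 1.0 kcal/mol; the barriers are given at B3LYP-D3(BJ)/def2-SVP, in the gas phase, all of them; both members' barriers are counted from the separated molecules; both kinds of energy are computed on one set of geometries, optimised at B3LYP-D3(BJ)/def2-SVP, with the harmonic frequencies from there; a free energy here means 298.15 K and an ideal gas at 1 atm for every molecule; at the saddle point the two molecules move as one: of two molecules' translation and rotation only one molecule's is left, and the free energy counts that loss where the electronic energy does not. The 3-pyridyl member comes to a barrier of 6.5 kcal/mol in electronic energy, the tert-butyl member to one of 7.2 kcal/mol; the gap, 0.7 kcal/mol, is too close to call. The barriers in free energy are 17.9 kcal/mol for the 3-pyridyl member and 19.3 kcal/mol for the tert-butyl member; the gap is 1.4 kcal/mol, and the lower barrier is the 3-pyridyl member's. The change from electronic energy to free energy moves the 3-pyridyl member's barrier by +11.4 kcal/mol and the tert-butyl member's by +12.1 kcal/mol; taken as the tert-butyl member's barrier less the 3-pyridyl member's, the gap is +0.7 kcal/mol in electronic energy and +1.4 kcal/mol in free energy, a move of 0.7 kcal/mol. For the 164 pairs counted in this class, which 191 reactions make up, a single barrier moves by a median of 12.4 kcal/mol, the gap of a pair by a median of 0.5 kcal/mol, signs left aside; eight of ten gaps stay within 1.1 kcal/mol; the order that is called in electronic energy, in 113 pairs, stands in free energy in 100, is turned round in 1 and is too close to call in 12; the count takes in this pair too. With a further pair of the class in view, the estimate of the gap in free energy is the gap in electronic energy, to within 1.1 kcal/mol in eight cases of ten; a barrier by itself moves by 12.4 kcal/mol in the median, at least twice as far as a gap (0.5 kcal/mol); what is counted is what the change of the kind of energy does to a pair's gap, not the error of the harmonic treatment. For this pair the gap's move is 0.7 kcal/mol: within the 1.1 kcal/mol that covers eight cases of ten; the order of the two is too close to call in electronic energy and called in free energy, with the 3-pyridyl member the lower.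

How often such an estimate holds was counted on some computed cases of the class; for further cases it may hold less often.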